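Two bonds have to be made and one broken in `C[C:6]#[CH:3].Clc1ccccc1[S:2][OH:5]>>C[C:6](=[CH2:3])[S@:2](c1ccccc1Cl)=[O:5]`: C3-H5 and C6-S2 form, and O5-H5 breaks. The step drawn here, read from left to right, is a syn addition of a sulfenic acid to an alkyne over five centres, giving the vinyl sulfoxide. The alkyne `[CH:3]#[C:6]C` is propyne: C3 is its terminal carbon and bears one hydrogen, C6 is its internal carbon and bears the methyl group, and C3-C6 is drawn as a triple bond. The acid `[OH:5][S:2]c1ccccc1Cl` carries S2 on a benzene ring, at the carbon next to the one that bears chlorine; S2 is bonded to O5, and O5 to H5. H5 passes from O5 to C3, which then carries two hydrogens, and S2 binds C6, the carbon with the methyl group. In the product `[CH2:3]=[C:6](C)[S@@:2](=[O:5])c1ccccc1Cl`, C3-C6 is drawn as a double bond. The sulfur-oxygen bond is drawn single in the acid and double in the sulfoxide, where S2 bears C6, the chlorinated ring and O5, and the drawing gives S2 a defined configuration. No structure was relaxed in a solvent model: each such model acts on the gas-phase geometries as they are; all barriers rest on electronic energies from B3LYP-D3(BJ)/def2-SVP; as its zero a barrier has the separated molecules. This step's barrier stands at 6.5 kcal/mol in the gas phase and at 10.1 kcal/mol in a conductor-like polarizable continuum model of acetonitrile: the change of medium shifts the barrier by +3.6 kcal/mol. With 338 steps of this class counted, a median shift of +3.0 kcal/mol is found, and a span of +2.3 kcal/mol to +3.7 kcal/mol for eight of ten; this step belongs to those counted and lies within that span. When a further step of the class is taken up, the barrier in the gas phase plus 3.0 kcal/mol serves as the estimate of the one in the conductor-like model of acetonitrile; the margin that goes with the estimate is 0.7 kcal/mol (so far does the span reach from its median); the margin is as wide as the shift scatters in the class and says nothing of a model's accuracy. Carried out on this step, the rule gives 6.5 kcal/mol plus 3.0 kcal/mol, that is 9.5 kcal/mol; the barrier computed in the conductor-like model of acetonitrile is 10.1 kcal/mol, so that 0.6 kcal/mol lies between the two, inside the margin; had nothing been added, 3.6 kcal/mol would lie between the two.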